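`C/[N:9]=[N+:5](\C)[N-:4]c1ccccc1.Cl[C:2]#[CH:3]`

Start with what has to be made and what has to be broken. Two bonds form, N9-C3 and N4-C2, and no bond breaks outright. Here is the reaction as drawn: `C/[N:9]=[N+:5](\C)[N-:4]c1ccccc1.Cl[C:2]#[CH:3]>>C[N:9]1[N:5](C)[N:4](c2ccccc2)[C:2](Cl)=[CH:3]1`.

As drawn, from left to right, this step is a 1,3-dipolar cycloaddition of an azimine to an alkyne.

Now read the two molecules atom by atom with me. On the left you have a chain of three nitrogens, N9, N5 and N4. N9 carries a methyl group and is doubly bonded to N5. N5 carries the second methyl group and the formal positive charge. N4 carries the phenyl ring and the formal negative charge. In the alkyne you have chlorine on C2 and hydrogen on C3, and a triple bond joins the two carbons.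

Take the two ends of the nitrogen chain, N9 and N4. Each of them has to find a carbon: N9 bonds to C3, and N4 bonds to C2, so a ring closes. Count its atoms on the right-hand structure and you get five: N9, N5, N4, C2 and C3. You can check the rest of the drawing in the same way. N9-N5 drops to a single bond. C3-C2 drops to a double bond. Both formal charges are gone on the right, and every substituent stays on the atom that carried it on the left.

You need two conventions for what comes next. What follows is electronic energy at B3LYP-D3(BJ)/def2-SVP in the gas phase wherever nothing else is named, with each barrier counted from the complex of the two partners. Also, by bond order is meant the Wiberg bond order in the IAO basis.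

The path has a single stage. Let us walk along it.

How far apart do N9 and C3 stand, and N4 and C2? At 2% of the stretch of the path in which the bonds change the electronic energy at B3LYP-D3(BJ)/def2-SVP in the gas phase is 9.2 kcal/mol above the complex of the two partners, with N9-C3 at 2.44 Å (bond order 0.08), N4-C2 at 2.70 Å (0.05).

Where does the transition state lie? The transition state comes at 37% of the stretch of the path in which the bonds change.

And how far have the two forming bonds come there, judged by bond order? The two forming bonds have made 29% of their change in bond order at the transition state, on average: by that measure (under 40% early, over 60% late) it is early; where it lies on the way, in per cent of the stretch, is another measure.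

How high is that pass? The calculation gives a 17.6 kcal/mol barrier in electronic energy above the complex of the two partners at B3LYP-D3(BJ)/def2-SVP in the gas phase. Right beside it stands a 20.1 kcal/mol barrier in electronic energy above the complex of the two partners at ωB97M-V/def2-TZVP//B3LYP-D3(BJ)/def2-SVP in the gas phase.

Now go back to your two pairs of atoms. How far apart are N9 and C3 now, and N4 and C2? At 98% of the stretch of the path in which the bonds change the electronic energy at B3LYP-D3(BJ)/def2-SVP in the gas phase is 35.8 kcal/mol below the complex of the two partners, with N9-C3 at 1.44 Å (bond order 1.08), N4-C2 at 1.56 Å (0.91).

At 98% of that stretch the path is not yet at its end: the energy there lies 11.4 kcal/mol above the minimum at the product end of the path. The calculation arrives at a reaction energy in electronic energy between the minima at the two ends of the path at B3LYP-D3(BJ)/def2-SVP in the gas phase that comes to -47.2 kcal/mol.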